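Look at the board with me: `CC[N:3]=[N+:5]=[N-:1].CO[C:9]1=[CH:4]CCC1=O>>CC[N:3]1[N:5]=[N:1][C@:9]2(OC)C(=O)CC[C@H:4]12`. The forecaster thought the ring alkene would be a captodative system. As drawn, from left to right, this step is a 1,3-dipolar cycloaddition of an azide to an alkene. Partner A is `CC[N:3]=[N+:5]=[N-:1]`, which bears N1, N3 and N5, and partner B is `CO[C:9]1=[CH:4]CCC1=O`, which bears C4 and C9.

Read the drawing carefully, because everything that comes next starts from it. N3 carries the ethyl group, N1 is the terminal nitrogen of the chain, and N5 is the nitrogen between them. In partner B, C9 carries the methoxy group and is bonded to the ketone carbon, and C4 is the other carbon of the double bond, in a carbocycle of five atoms. Two bonds form, N3-C4 and N1-C9, and nothing breaks. Those two bonds close a new ring of five atoms: N3, N5, N1, C9 and C4.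

What should you think with only that in front of you? The forecaster reasoned that the methoxy group on C9 would push electron density toward C4. It reasoned that the ketone would pull density away from C4. To the forecaster, the alkene would behave as an electron-poor enone. It concluded that N3 should attack C4 as the nucleophilic end of the azide, and that N1 should complete the ring at C9.

What about the lengths? The forecaster expected N3-C4 to be the more advanced bond at the transition state and N1-C9 to stay the longer of the two. It reasoned that C9 would be slow to bond because the donor oxygen there should disfavour early bonding.

And the climb? The forecaster argued that the dipole would have to bend and the alkene would have to lose conjugation. It expected the ketone to lower the barrier somewhat, and it expected the methoxy group to raise it back. The forecaster concluded with one figure for the enthalpy barrier.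

And the look of the transition state? The forecaster pictured both forming bonds still beyond their final lengths and the pi systems only partly disrupted. It concluded that the transition state should sit at a central position along the path.

Now turn to the calculation. How many stages does the path have? The path runs in one stage.

Where do the forming bonds stand at the saddle point? Take N3-C4. The optimised structure has N3-C4 measuring 1.99 Å at the transition state. The forecast of 2.10 Å for N3-C4 came out 0.11 Å too long, which counts as a hit. Now the bond at the methoxy carbon, where the computed geometry shows N1-C9 measuring 2.35 Å. The forecast of 2.35 Å for N1-C9 came out exactly right, which counts as a hit. For scale, you can set beside these N3-C4 measuring 1.46 Å at the product end of the path and N1-C9 measuring 1.49 Å.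

Length is one measure of a bond, and for the other you need a convention: the bond orders are of Wiberg's kind, in the IAO basis and the charges are IAO charges, at B3LYP-D3(BJ)/def2-SVP. How far have the bonds come at the saddle point? The new ones show a bond order of 0.42 for N3-C4 at the transition state and a bond order of 0.25 for N1-C9. Inside the partners you find a bond order of 1.38 for N3-N5, a bond order of 2.12 for N5-N1 and a bond order of 1.35 for C4-C9. Now put each new bond on its own scale: N3-C4 stands at 43% of its change in bond order, and N1-C9 stands at 26% of its change in bond order. Alongside these stands a synchronicity of 0.74 at the transition state. On average the two forming bonds stand at 35% of their change in bond order at the transition state. The blind forecast that the transition state would be central does not hold: the transition state is early.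

Turn now to the energy, and keep one convention in mind: unless the sentence names something else, read every energy as enthalpy at ωB97M-V/def2-TZVP on geometries from B3LYP-D3(BJ)/def2-SVP in the gas phase and every barrier as measured from the separated molecules. What does it cost to bring the partners into their saddle-point shapes? The bill has two lines. One is 22.4 kcal/mol of electronic energy to distort partner A into its transition-state shape at B3LYP-D3(BJ)/def2-SVP in the gas phase. Its companion is 9.0 kcal/mol of electronic energy to distort partner B into its transition-state shape at B3LYP-D3(BJ)/def2-SVP in the gas phase. What do the distorted partners give in return? The calculation gives an electronic interaction energy of -19.0 kcal/mol between the two distorted partners at the transition state at B3LYP-D3(BJ)/def2-SVP in the gas phase. On the orbital side, the gap from the HOMO of partner A to the LUMO of partner B at B3LYP-D3(BJ)/def2-SVP, 5.7 eV, and the gap from the HOMO of partner B to the LUMO of partner A at B3LYP-D3(BJ)/def2-SVP, 5.6 eV, are about the same. The ring closure as a whole comes with a -23.1 kcal/mol reaction energy at ωB97M-V/def2-TZVP//B3LYP-D3(BJ)/def2-SVP in the gas phase, in enthalpy, between the separate, relaxed molecules of the two sides.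

And how high is the climb itself? You get two figures. One is a barrier of 12.5 kcal/mol at B3LYP-D3(BJ)/def2-SVP in the gas phase, in electronic energy, above the separated molecules. The other is a barrier of 20.2 kcal/mol at ωB97M-V/def2-TZVP//B3LYP-D3(BJ)/def2-SVP in the gas phase, in enthalpy, above the separated molecules. The blind forecast of 22.0 kcal/mol for the barrier in enthalpy above the separated molecules at ωB97M-V/def2-TZVP//B3LYP-D3(BJ)/def2-SVP in the gas phase came out 1.8 kcal/mol too high, which counts as a hit.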